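Bonds to make and break in `O=C(C(F)(F)F)/[CH:7]=[CH:3]/[CH2:8][N:1]=[N+:9]=[N-:4]>>O=C(C(F)(F)F)[C@@H:7]([N:4]=[N+:9]=[N-:1])[CH:3]=[CH2:8]`: N4-C7 is the new bond, and N1-C8 is the one that breaks. As drawn, from left to right, this step is a [3,3]-sigmatropic shift of an allylic azide (Winstein rearrangement).

Reading the reactant `[N-:4]=[N+:9]=[N:1][CH2:8]/[CH:3]=[CH:7]/C(=O)C(F)(F)F` from the left, for later me: a ketone whose carbonyl carbon carries the trifluoromethyl group on one side and C7 on the other. C7 has one hydrogen and a double bond to C3, which also has one hydrogen. That double bond is drawn trans, with the carbonyl carbon on C7 and C8 on C3 on opposite sides. C8 is a methylene carbon joined to C3 and to N1. N1 starts the azide chain of three nitrogens: N9 in the middle has the formal positive charge, terminal N4 the formal negative charge, and N1 is neutral.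

Worth writing out the reacting atoms as one unbranched line: C7, C3, C8, N1, N9, N4. The two ends of that line, C7 and N4, are the pair that bond, and the bond that breaks, N1-C8, lies in the middle of it. Along the carbons, C3-C7 drops to a single bond and C8-C3 rises to a double bond.

New in the product `[CH2:8]=[CH:3][C@H:7]([N:4]=[N+:9]=[N-:1])C(=O)C(F)(F)F`: C7 is a stereocentre bearing the azide through N4, next to its hydrogen, the carbonyl carbon and C3. C3 and C8 form a terminal vinyl group, and N1 is now the terminal nitrogen with the formal negative charge. The carbonyl and the trifluoromethyl group stand as drawn in the reactant.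

Geometries from B3LYP-D3(BJ)/def2-SVP; on them electronic energies in the gas phase, barriers from the reactant at its lowest located minimum. Between B3LYP-D3(BJ)/def2-SVP and B3LYP-D3(BJ)/def2-TZVP this step's barrier moves by -1.6 kcal/mol: from 29.0 kcal/mol to 27.4 kcal/mol. The 54 steps of its class computed alike show -2.3 kcal/mol in the median for that change, eight of ten between -2.6 kcal/mol and -1.6 kcal/mol: this step lies at the upper edge of that span. For a next step of this class computed alike: add the class's median to the barrier at B3LYP-D3(BJ)/def2-SVP and allow for 0.7 kcal/mol: in eight of ten or more of these steps the sum lay that near the barrier at B3LYP-D3(BJ)/def2-TZVP. For this step too the sum came within the allowance: 26.7 kcal/mol, 0.7 kcal/mol from its barrier at B3LYP-D3(BJ)/def2-TZVP; without the median added the miss is 1.6 kcal/mol; this step is itself among the 54 steps counted.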